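Read the groups at the reacting atoms off the drawing: `COc1ccc([C-:9]([CH:5]=[CH2:2])[N+:1](C)=[CH2:4])cc1>>COc1ccc([C:9]2=[CH:5][CH2:2][CH2:4][N:1]2C)cc1`. As drawn, from left to right, this step is a 1,5-electrocyclisation of a C-vinyl azomethine ylide. The reactant is an open chain with two opposite formal charges side by side: C9 carries the negative one and N1 the positive one. On C9 sit a benzene ring with a methoxy group para to it, the vinyl group made up of C5 and C2, and N1 itself. N1 bears a methyl group and is double-bonded to C4, a methylene end. C2, the far end of the vinyl group, is a methylene end as well, and C5 carries one hydrogen. The product carries no formal charges and has a new five-membered ring that holds one nitrogen. That ring runs N1, C9, C5, C2, C4 and back to N1. The new bond on the product side is C4-C2, joining the two methylene ends. No bond is gone outright, but the drawing changes along the chain: C9-C5 rises to a double bond, N1-C4 drops to a single bond, and C5-C2 drops to a single bond. In the product, the methoxy-bearing benzene ring stands on C9, the ring carbon between N1 and C5. N1 carries three single bonds, to C9, to C4 and to its methyl group. Each reaction energy is taken between the reactant and the product, each at its lowest located minimum; one set of geometries, optimised at B3LYP-D3(BJ)/def2-SVP, serves both levels; electronic energies in the gas phase are used throughout. This step's reaction energy is -42.8 kcal/mol at M06-2X/def2-TZVP and -47.0 kcal/mol at ωB97M-V/def2-TZVP; the shift is -4.2 kcal/mol. For this class (124 counted steps), the same change of level shifts the reaction energy by -3.5 kcal/mol in the median, by -4.4 kcal/mol to -2.1 kcal/mol in eight of ten; among those counted, this step lies inside that span. Given a further step of the class, the estimate of the reaction energy at ωB97M-V/def2-TZVP is the value at M06-2X/def2-TZVP less 3.5 kcal/mol; 1.4 kcal/mol is the margin (how far that span reaches from its median); the margin tells how well the one level can stand in for the other in this class, not how accurate either is. Worked on this step, -42.8 kcal/mol less 3.5 kcal/mol makes -46.3 kcal/mol, against -47.0 kcal/mol at ωB97M-V/def2-TZVP; the two values lie 0.7 kcal/mol apart, inside the margin.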